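Bonds to make and break, on the drawing `CO[B:5](OC)[CH2:9]/[CH:4]=[CH:2]/Cl.FC[CH:1]=[O:3]>>CO[B:5](OC)[O:3][C@H:1](CF)[C@@H:2](Cl)[CH:4]=[CH2:9]`: C2-C1 and B5-O3 form, C9-B5 breaks. The step drawn here, read from left to right, is an allylboration of an aldehyde. The boron partner is `CO[B:5]([CH2:9]/[CH:4]=[CH:2]/Cl)OC`: B5 carries two methoxy groups and the methylene carbon C9, and C9 is joined to C4. C4 is double-bonded to C2, which carries a chlorine atom and a hydrogen, and the chlorine stands trans to C9 across that double bond. The aldehyde is `[O:3]=[CH:1]CF`: C1 carries a hydrogen and a fluoromethyl group, and O3 is its carbonyl oxygen. Alongside the three changes above, C2-C4 drops to a single bond, C4-C9 rises to a double bond, and O3-C1 drops to a single bond. At the saddle point the reacting atoms form a ring of six atoms, in a boat. In the product `[CH2:9]=[CH:4][C@H:2](Cl)[C@@H:1](CF)[O:3][B:5](OC)OC`, C1 now bears O3 and C2, C2 bears C1 beside its chlorine, and B5 bears O3 in place of C9. C1 and C2 are both stereocentres as drawn, and C4 and C9 make a terminal vinyl group on C2. Gas phase, electronic energies, barriers from the separated molecules; the geometries come from B3LYP-D3(BJ)/def2-SVP. Between M06-2X/def2-TZVP and ωB97M-V/def2-TZVP this step's barrier moves by +2.1 kcal/mol: from 11.2 kcal/mol to 13.3 kcal/mol. For that change the class's median is +2.1 kcal/mol over 56 steps computed alike; eight of ten lie between +1.6 kcal/mol and +2.6 kcal/mol; this step lies inside that span. For a next step computed alike expect the barrier at ωB97M-V/def2-TZVP within 0.5 kcal/mol of its barrier at M06-2X/def2-TZVP plus the class's median: the sum lay that near in eight of ten or more of the steps counted. If nothing is added, this step's barrier at M06-2X/def2-TZVP is 2.1 kcal/mol off the one at ωB97M-V/def2-TZVP; the class's median added gives a sum of 13.3 kcal/mol, 0.0 kcal/mol away: within the allowance. This step is itself among the 56 steps counted.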